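What can be read off the drawn structures? The nitrile oxide `C[C:5]#[N+:1][O-:6]` adds across the ring double bond of a six-membered ketone, either `C[C:4]1=[CH:9]CCCC1=O` or `O=C1CCC[CH:9]=[C:4]1Cl`. C5-C4 forms, O6-C9 forms, C5-N1 drops to a double bond, and C4-C9 drops to a single bond. The one group that varies sits on C4, an atom that gains a bond: a methyl group in one member, a chlorine atom in the other. C4 also stands next to the ketone carbon.

What should that change do? The forecaster reasoned that donation from the nitrile oxide into the empty orbital of the enone would govern the step. The forecaster reasoned that chlorine would pull electron density away and make the enone a better partner. It reasoned that a methyl group would donate into the double bond and make the enone less reactive. The forecaster concluded that the chloro member would have the lower barrier. The forecaster guessed a figure for the gap as well.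

Unless something else is named, an energy here is an electronic energy at ωB97M-V/def2-TZVP on geometries from B3LYP-D3(BJ)/def2-SVP in the gas phase, and a barrier is counted from the separated molecules. The order of the two barriers: the blind forecast that the chloro member would have the lower barrier holds: the barrier in electronic energy above the separated molecules at ωB97M-V/def2-TZVP//B3LYP-D3(BJ)/def2-SVP in the gas phase for the methyl member, 10.6 kcal/mol, is higher than that for the chloro member, 9.4 kcal/mol. The blind forecast of 2.0 kcal/mol for the gap by which the chloro member would lie below the other, both barriers taken in electronic energy above the separated molecules at ωB97M-V/def2-TZVP//B3LYP-D3(BJ)/def2-SVP in the gas phase, came out 0.8 kcal/mol too large, which counts as a hit. How wide is the gap itself? Computed directly, the barrier in electronic energy above the separated molecules at ωB97M-V/def2-TZVP//B3LYP-D3(BJ)/def2-SVP in the gas phase of the chloro member lies 1.2 kcal/mol below that of the methyl member.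

What has to be known next is the structure of each transition state. In both members the reacting atoms form a ring of five atoms there. Bond orders are Wiberg bond orders in the IAO basis and charges are IAO charges, at B3LYP-D3(BJ)/def2-SVP. How long are the two forming bonds? The methyl member shows 2.24 Å for C5-C4 and 2.15 Å for O6-C9 at the transition state of the methyl member, and the chloro member shows 2.22 Å for C5-C4 and 2.11 Å for O6-C9 at the transition state of the chloro member. Taking C5-C4 and the atoms of the other new bond in turn, the two members are about the same in the C5-C4 distance, the charge on O6 and the charge on C9, all at the transition state. What of the distance between O6 and C9 on its own? O6-C9 at the transition state of the chloro member, 2.11 Å, is shorter than that bond at the transition state of the methyl member, 2.15 Å.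

C4 carries the varied group, and its charge is the next thing to ask about. The charge on C4 at the transition state of the chloro member, -0.10 e, is more negative than that at the transition state of the methyl member, -0.07 e. And what sits on C5, the partner of C4 in the new bond? The methyl member has 0.06 e on C5 at the transition state of the methyl member, and the chloro member has 0.08 e on C5 at the transition state of the chloro member.

How evenly do the two new bonds progress? At the transition state of the methyl member, O6-C9 and C5-C4 are about equally far along, and at the transition state of the chloro member, O6-C9 and C5-C4 are about equally far along. Where on the path does the saddle point sit? The transition state is early in both members. Where does the step end? The reaction energy in electronic energy between the separate, relaxed molecules of the two sides at ωB97M-V/def2-TZVP//B3LYP-D3(BJ)/def2-SVP in the gas phase for the methyl member, -44.2 kcal/mol, and that for the chloro member, -43.9 kcal/mol, are about the same.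

One question remains: how far do the barriers hang on the method? The barrier in electronic energy above the separated molecules at B3LYP-D3(BJ)/def2-SVP in the gas phase for the methyl member, 6.5 kcal/mol, is higher than that for the chloro member, 5.4 kcal/mol.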